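Which groups sit on the reacting atoms? In `CC/[N:9]=[C:4](\C)[N:5](C)[C:1](=O)COC(C)=O>>CC[N:9](/[C:4](C)=[N:5]/C)[C:1](=O)COC(C)=O`, the reactant carries an ethyl group on N9, a methyl group on C4, and on N5 a methyl group and an acyl group whose carbonyl carbon is C1.

As drawn, from left to right, this step is a 1,3-shift of an acyl group between the two nitrogens of an amidine.

What is this acyl group? C1 bears a doubly bonded oxygen and a methylene group. That methylene group bears the single-bonded oxygen of an acetate ester, and this oxygen stands two bonds from C1. The chain ends in the methyl group of the acetate.

What does each atom of the amidine hold in the reactant? C4 is the carbon between the two nitrogens: it has a double bond to N9, a single bond to N5 and its methyl group. N9 holds C4 and the ethyl group, and no acyl group. N5 has three single bonds, to C4, to C1 and to its methyl group. The structure has no ring and no formal charge.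

Which bonds change? C1-N9 is the new bond, and C1-N5 breaks. N5-C4 rises to a double bond, and C4-N9 drops to a single bond. The ethyl group, the two methyl groups and the whole chain from C1 to the acetate keep their own bonds.

What is new in the product? N9 now bears the acyl group, and has three single bonds, to C1, C4 and the ethyl group. N5 bears its methyl group and a double bond to C4, and holds no acyl group. Reactant and product are isomers, and the product also has no ring and no formal charge.

Both barriers count from the reactant at its lowest located minimum, at B3LYP-D3(BJ)/def2-SVP, with geometries and harmonic frequencies of that level, as an ideal gas at 298.15 K and 1 atm; in this class one molecule passes through the saddle point. From electronic to Gibbs free energy a barrier adds three changes: zero-point energy, thermal enthalpy, and entropy times minus the temperature. This reaction's barrier: 26.5 kcal/mol in electronic energy, 26.2 kcal/mol in free energy; the correction is -0.3 kcal/mol. 59 reactions counted for the class: a median correction of -1.3 kcal/mol, four in five between -2.1 kcal/mol and -0.5 kcal/mol; here it lies over that range. What to try on a further reaction of the class: take off 1.3 kcal/mol, allow a margin of 0.8 kcal/mol; at least four cases in five stayed inside that. What the median correction gives here, 25.2 kcal/mol, misses the computed 26.2 kcal/mol by 1.0 kcal/mol: outside the margin.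

How often such an estimate holds was counted on some computed cases of the class; for further cases it may hold less often.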